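What happens to the atoms in this step, bond by bond?

Start with the groups at the reacting atoms in `F[C:2]([CH:1]=[C:9]=[O:10])=[O:4].C[C:5]#[CH:6]>>C[c:5]1[c:9](=[O:10])[cH:1][c:2](F)[o:4][cH:6]1`: fluorine sits on C2, next to O4, a methyl group sits on C5, and one hydrogen each sits on C6 and C1.

The step drawn here, read from left to right, is a [4+2] cycloaddition of an alpha-oxoketene with an alkyne to a 4H-pyran-4-one.

The left side holds two molecules. In `F[C:2]([CH:1]=[C:9]=[O:10])=[O:4]`, O4 is double-bonded to C2, C2 is singly bonded to C1, and C1 is double-bonded to C9, which is double-bonded to O10. In `C[C:5]#[CH:6]`, C5 and C6 share a triple bond. The right side is `C[c:5]1[c:9](=[O:10])[cH:1][c:2](F)[o:4][cH:6]1`, a six-membered ring of C5, C9, C1, C2, O4 and C6, with O10 outside it on C9. Two bonds are new, O4-C6 and C9-C5, and none is gone as drawn. O4-C2 and C1-C9 each drop to a single bond, C2-C1 rises to a double bond, and C6-C5 drops to a double bond.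

Electronic energies in the gas phase are used throughout; both levels are run on one set of geometries, from B3LYP-D3(BJ)/def2-SVP; a reaction energy is the difference between the separate, relaxed molecules of the two sides.

For this step the calculation gives a reaction energy of -48.5 kcal/mol at B3LYP-D3(BJ)/def2-SVP and of -40.7 kcal/mol at B3LYP-D3(BJ)/def2-TZVP, a shift of +7.8 kcal/mol.

For this class (277 counted steps), the shift has a median of +7.7 kcal/mol, eight of ten from +7.0 kcal/mol to +8.8 kcal/mol; among those counted, this step lies inside that span.

For a further step in this class, the estimate of the reaction energy at B3LYP-D3(BJ)/def2-TZVP is the value at B3LYP-D3(BJ)/def2-SVP plus 7.7 kcal/mol; 1.1 kcal/mol is the margin (how far that span reaches from its median); such a margin covers the move from one level to the other and says nothing of the error left at the second.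

Applied to this step, the rule turns -48.5 kcal/mol into -40.8 kcal/mol (plus 7.7 kcal/mol), against -40.7 kcal/mol at B3LYP-D3(BJ)/def2-TZVP, 0.1 kcal/mol away, inside the margin.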